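Which bonds have to be made and broken in `C[C:8](C)=[S+:7][O-:3].[CH2:6]=[CH2:9]>>C[C:8]1(C)[S:7][O:3][CH2:9][CH2:6]1`?

As drawn, from left to right, this step is a 1,3-dipolar cycloaddition of a sulfine (a thiocarbonyl oxide) to an alkene.

Two bonds form, C8-C6 and O3-C9, and each of them runs from the sulfine to ethene. Nothing is broken in the drawing: every pair of atoms bonded on the left stays bonded on the right. What changes within the reactants is bond multiplicity. C8-S7 drops to a single bond, and C6-C9 drops to a single bond.

What does the sulfine bring to the step? Its carbon, C8, bears two methyl groups and a double bond to S7. S7 carries a formal positive charge and a single bond to O3, and O3 carries a formal negative charge. The chain C8, S7, O3 is three atoms long, and its two ends, C8 and O3, are the atoms that take up the new bonds. S7, the middle atom, takes no new partner.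

What does the other molecule bring? Ethene has two methylene ends, C6 and C9, joined by a double bond. Each end bears two hydrogens and nothing else. The labels say which end goes where: C6 is bonded to C8 in the product, and C9 to O3.

What is new in the product? The two new bonds close a neutral five-membered ring, `C[C:8]1(C)[CH2:6][CH2:9][O:3][S:7]1`, with sulfur and oxygen as neighbours in it. C8 now bears four single bonds, to its two methyl groups, to S7 and to C6. The formal charges on S7 and O3 are gone.

Geometries from B3LYP-D3(BJ)/def2-SVP; on them electronic energies in the gas phase, barriers from the separated molecules.

At B3LYP-D3(BJ)/def2-SVP this step's barrier is 13.7 kcal/mol, at B3LYP-D3(BJ)/def2-TZVP 21.2 kcal/mol: a move by +7.5 kcal/mol.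

For that change the class's median is +9.3 kcal/mol over 423 steps computed alike; eight of ten lie between +7.8 kcal/mol and +11.0 kcal/mol; this step lies under the lower end of that span.

For a next step of this class computed alike: add the class's median to the barrier at B3LYP-D3(BJ)/def2-SVP and allow for 1.7 kcal/mol: so near the sum came to the barrier at B3LYP-D3(BJ)/def2-TZVP in eight of ten or more of these steps.

This step's own sum, 23.0 kcal/mol, misses its barrier at B3LYP-D3(BJ)/def2-TZVP by 1.8 kcal/mol: more than the allowance.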